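Start with what the drawing alone allows. In `COC[N:7]=[N+:3]=[N-:2].COC[CH:6]=[C:8](C)C>>COC[N:7]1[N:3]=[N:2][C:8](C)(C)[C@H:6]1COC`, the group on N7 of `COC[N:7]=[N+:3]=[N-:2]` is methoxymethyl. On the alkene `COC[CH:6]=[C:8](C)C`, C6 carries one hydrogen and a methoxymethyl arm, and C8 carries two methyl groups. The bonds N7-C6 and N2-C8 form, and a ring of five atoms closes. The partner reaction keeps that alkene and brings `N#CC[N:7]=[N+:3]=[N-:2]`, with a cyanomethyl group on N7. The one change sits on N7, an atom that gains a bond.

What might that change do to the barrier? The forecaster reasoned that the alkene would act as the electron-rich partner and would give from its occupied pi orbital into the empty pi orbital of the azide. The forecaster argued that the cyano group would pull density off N7 and make N2 a better acceptor. The oxygen of the methoxymethyl group was thought to withdraw only weakly. The forecaster concluded that the cyanomethyl azide should have the lower barrier. The forecaster expected the methylene between the cyano group and N7 to weaken the effect.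

The setting, unless another is named: electronic energy, ωB97M-V/def2-TZVP//B3LYP-D3(BJ)/def2-SVP, the gas phase, with a barrier measured from the separated molecules. On the direction, the blind forecast that the cyanomethyl member would have the lower barrier holds: the barrier in electronic energy above the separated molecules at ωB97M-V/def2-TZVP//B3LYP-D3(BJ)/def2-SVP in the gas phase for the cyanomethyl member, 14.7 kcal/mol, is lower than that for the methoxymethyl member, 21.1 kcal/mol. The blind forecast of 1.5 kcal/mol for the gap by which the cyanomethyl member would lie below the other, both barriers taken in electronic energy above the separated molecules at ωB97M-V/def2-TZVP//B3LYP-D3(BJ)/def2-SVP in the gas phase, came out 4.9 kcal/mol too small. The barrier in electronic energy above the separated molecules at ωB97M-V/def2-TZVP//B3LYP-D3(BJ)/def2-SVP in the gas phase of the methoxymethyl member lies 6.4 kcal/mol above that of the cyanomethyl member.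

Terms need fixing before the transition states are examined: bond orders are Wiberg bond orders in the IAO basis and charges are IAO charges, at B3LYP-D3(BJ)/def2-SVP. Where along the path does each member stand at its saddle point? The transition state is early in both members. Next comes N7, the atom that carries the change: do the forming bonds N7-C6 and N2-C8, or the charges on N7, C6 and C8, differ between the members? The two members are about the same in the mean share of their change in bond order that the two forming bonds have made, the charge on N7, the charge on C6, the charge on C8 and the synchronicity, all at the transition state. That leaves the far end of the azide. What charge does N2 carry as it meets C8? The charge on N2 at the transition state of the cyanomethyl member, -0.16 e, is more positive than that at the transition state of the methoxymethyl member, -0.19 e. Where does each step end, once both new bonds stand? The reaction energy in electronic energy between the separate, relaxed molecules of the two sides at ωB97M-V/def2-TZVP//B3LYP-D3(BJ)/def2-SVP in the gas phase for the cyanomethyl member, -38.0 kcal/mol, is lower than that for the methoxymethyl member, -34.8 kcal/mol. One question remains: how far does the effect hang on the method? The barrier in electronic energy above the separated molecules at B3LYP-D3(BJ)/def2-SVP in the gas phase for the methoxymethyl member, 13.2 kcal/mol, is higher than that for the cyanomethyl member, 7.4 kcal/mol.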